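The question is how high the barrier of the step `C=CC[N+:3](=[CH2:5])[O-:1].CN(C)[CH:6]=[CH2:9]>>C=CC[N:3]1[CH2:5][C@@H:6](N(C)C)[CH2:9][O:1]1` stands, how long the two new bonds are at its transition state, and where on the path that transition state lies.

The forecaster saw the structures, the bonds that change, the level, the medium and what was asked. It saw no number of the calculation.

The step drawn here, read from left to right, is a 1,3-dipolar cycloaddition of a nitrone to an alkene.

Partner A is `C=CC[N+:3](=[CH2:5])[O-:1]`, which bears O1, N3 and C5, and partner B is `[CH2:9]=[CH:6]N(C)C`, which bears C6 and C9.

Anyone can read the following off the drawing. Partner A carries an allyl group on N3, a positive formal charge on N3 and a negative formal charge on O1, and C5 is its methylene end. Partner B carries the dimethylamino group on C6, and C9 is its methylene end. Two bonds form, C5-C6 and O1-C9. C5-N3 drops to a single bond, and C6-C9 drops to a single bond. The product holds a ring of five atoms: N3, C5, C6, C9 and O1.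

The forecast began with the character of each partner. The forecaster reasoned that partner B was strongly electron-rich and that its high-lying occupied orbital should keep the orbital gap modest. To the forecaster, C5 was the electrophilic end of partner A and O1 the nucleophilic end. The forecaster judged that joining O1 to C9 would be a less favourable orbital pairing than the alternative, and that this would push the barrier up somewhat. The forecaster expected C5-C6 to be the shorter partial bond, since C5 should be the most electrophilic site. O1-C9 should be considerably longer. The transition state should be early. The forecaster concluded with a figure for each of the two lengths and one for the barrier above the complex of the two partners.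

Now for the calculation, starting with the form of the path. The path has a single stage.

The lengths of the new bonds come next. The optimised structure has C5-C6 measuring 2.14 Å at the transition state. The forecast of 2.20 Å for C5-C6 was 0.06 Å too long, which counts as a hit.

The other new bond appears in that structure with O1-C9 measuring 2.09 Å. The forecast of 2.45 Å for O1-C9 was 0.36 Å too long.

The product ring then has C5-C6 measuring 1.55 Å at the product end of the path and O1-C9 measuring 1.43 Å.

Lengths alone leave open where on the path the transition state lies, and bond orders speak to that. By bond order is meant the Wiberg bond order in the IAO basis, at B3LYP-D3(BJ)/def2-SVP.

The two new bonds carry a bond order of 0.42 for C5-C6 at the transition state and a bond order of 0.37 for O1-C9. The bonds of the partners themselves stand at a bond order of 1.34 for C5-N3, a bond order of 1.48 for C6-C9 and a bond order of 1.22 for N3-O1.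

Expressed as progress, C5-C6 stands at 43% of its change in bond order, and O1-C9 stands at 39% of its change in bond order. The two forming bonds have made 41% of their change in bond order on average. In the same terms, at the transition state, C5-C6 and O1-C9 are about equally far along. The blind forecast that the transition state would be early does not hold: the saddle point is central.

The remaining questions concern energy. Unless something else is named, an energy here is an electronic energy at ωB97M-V/def2-TZVP on geometries from B3LYP-D3(BJ)/def2-SVP in the gas phase and a barrier is counted from the complex of the two partners.

The frontier orbitals of the partners are the place to begin. Partner A has the HOMO of partner A at -6.1 eV at B3LYP-D3(BJ)/def2-SVP and the LUMO of partner A at -0.7 eV at B3LYP-D3(BJ)/def2-SVP. Partner B has the HOMO of partner B at -5.3 eV at B3LYP-D3(BJ)/def2-SVP and the LUMO of partner B at 1.1 eV at B3LYP-D3(BJ)/def2-SVP. Across the two partners, the gap from the HOMO of partner B to the LUMO of partner A at B3LYP-D3(BJ)/def2-SVP, 4.6 eV, is smaller than the gap from the HOMO of partner A to the LUMO of partner B at B3LYP-D3(BJ)/def2-SVP, 7.2 eV.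

For the step as a whole, the calculation arrives at a reaction energy of -24.3 kcal/mol between the minima at the two ends of the path, in electronic energy at ωB97M-V/def2-TZVP//B3LYP-D3(BJ)/def2-SVP in the gas phase.

The climb can be split into what each partner pays to take on its shape at the transition state and what the two regain from each other. On the cost side, the electronic distortion energy of partner A at B3LYP-D3(BJ)/def2-SVP in the gas phase, 16.7 kcal/mol, and that of partner B, 16.6 kcal/mol, are about the same. Opposite this stands an electronic interaction energy of -18.6 kcal/mol between the two distorted partners at the transition state at B3LYP-D3(BJ)/def2-SVP in the gas phase. The 16.7 kcal/mol of electronic energy to distort partner A, the 16.6 kcal/mol of electronic energy to distort partner B and the electronic interaction energy of -18.6 kcal/mol between them add up to the barrier of 14.7 kcal/mol in electronic energy above the separated molecules at B3LYP-D3(BJ)/def2-SVP in the gas phase.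

The height asked for at the outset comes out as a 23.4 kcal/mol barrier above the complex of the two partners, in electronic energy at ωB97M-V/def2-TZVP//B3LYP-D3(BJ)/def2-SVP in the gas phase. The blind forecast of 15.0 kcal/mol for the barrier in electronic energy above the complex of the two partners at ωB97M-V/def2-TZVP//B3LYP-D3(BJ)/def2-SVP in the gas phase was 8.4 kcal/mol too low.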